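Look at the drawing with me, and begin at the reacting atoms: `Fc1c(F)c(F)c([N+:10](=[CH2:6])[CH-:9]/[CH:4]=[CH:5]\[CH3:3])c(F)c1F>>Fc1c(F)c(F)c([N:10]([CH3:6])/[CH:9]=[CH:4]\[CH:5]=[CH2:3])c(F)c1F`. What sits there? On the left, C3 is a methyl carbon at the end of the chain, with H3 as one of its three hydrogens, and C6 is a methylene carbon on N10. N10 also carries a pentafluorophenyl ring and bears the formal plus charge, and the formal minus charge stands on C9.

As drawn, from left to right, this step is a [1,6] shift of hydrogen from a methyl group, cis to the dipole on the far carbon of the vinyl group, to the methylene end of a vinyl azomethine ylide, giving an N-methyl-1-aminodiene.

What is the molecule on the left? It is an overall neutral ylide with two opposite formal charges, with a double bond N10-C6 and a cis double bond C5-C4 in its chain. And the molecule on the right? It is an aminodiene with no formal charges, in which C6 is a methyl carbon on N10 and C3 is the methylene end of the diene. How far apart are the two carbons that exchange the hydrogen? Count along the chain from C3 through C5, C4, C9 and N10 to C6, and you reach six atoms. Which bond is new on the right? H3-C6 forms. Which one is gone? H3-C3 breaks. What happens to the bonds of the chain? C3-C5 rises to a double bond, and C4-C9 rises to a double bond, drawn cis on the right. C5-C4 drops to a single bond, and N10-C6 drops to a single bond.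

Both reaction energies are differences between the reactant and the product, each at its lowest located minimum, product side less reactant side; everything here is at B3LYP-D3(BJ)/def2-SVP in the gas phase, the geometries and harmonic frequencies too; in this class one molecule becomes another. A correction of +1.2 kcal/mol leads from this step's reaction energy of -29.3 kcal/mol in electronic energy to -28.1 kcal/mol with zero-point energy. With the count of molecules unchanged no vibration is won from free motion or lost to it; each vibration holds zero-point energy even at absolute zero, and the correction comes from how stiff the vibrations are on either side. Across all classes, over 17,607 computed steps in which one molecule becomes another (none larger than 26 non-hydrogen atoms), the correction has a median of 0.0 kcal/mol, and four in five lie between -0.9 kcal/mol and +1.9 kcal/mol; for a step whose class is not counted, that gives the rule by the count of molecules: the electronic reaction energy as it stands, margin 1.9 kcal/mol. Within the class, over 127 counted steps, the correction has its median at +1.0 kcal/mol; +0.6 kcal/mol to +1.6 kcal/mol holds four of five; the step told here stands inside that range. The class's rule gives a further step's reaction energy with zero-point energy as its electronic reaction energy plus 1.0 kcal/mol, and its margin is 0.6 kcal/mol, that range's farthest reach from its median, which covers at least four in five of the counted steps; neither margin says how accurate a reaction energy is at this level: each measures the spread of the correction; a class whose margin is over half of its median (0.6 kcal/mol on 1.0 kcal/mol) settles the correction's sign in four cases of five and leaves its size between +0.6 kcal/mol and +1.6 kcal/mol: the sign carries over, the amount does not. Here the rule by the count of molecules leaves -29.3 kcal/mol as it stands, and the calculation gives -28.1 kcal/mol: a gap of 1.2 kcal/mol, inside that rule's margin of 1.9 kcal/mol. The class's rule on this step: -29.3 kcal/mol plus 1.0 kcal/mol gives -28.3 kcal/mol, which lies 0.2 kcal/mol from the computed -28.1 kcal/mol, inside the class's margin of 0.6 kcal/mol; here the class's rule comes nearer.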